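Notes on this step, for later use. Start from the drawing: `Cl/[CH:8]=[CH:2]/[CH:7]=[CH2:1].N#Cc1cccc([CH:5]=[O:9])c1>>N#Cc1cccc([C@@H:5]2[CH2:1][CH:7]=[CH:2][C@@H:8](Cl)[O:9]2)c1`. Chlorine sits on C8, at one end of the four-carbon chain; the other end, C1, is a plain methylene. C2 and C7, inside the chain, carry only hydrogen. In the aldehyde, C5 is bonded to the benzene ring, a cyano group stands meta to C5 on that ring, and O9 is the carbonyl oxygen.

Two bonds form: C1-C5 and C8-O9. C5-O9 drops to a single bond, C1-C7 and C2-C8 each drop to a single bond, and C7-C2 rises to a double bond. In the product as drawn, O9, C5, C1, C7, C2 and C8 make up a six-membered ring, with chlorine on C8 and the cyano-bearing benzene ring on C5, each carbon bonded directly to O9.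

As drawn, from left to right, this step is a hetero-Diels-Alder reaction of a diene with a heterodienophile.

At the saddle point the reacting atoms form a ring of six atoms, and the transition state is exo. That saddle point and the minima on both sides were optimised at B3LYP-D3(BJ)/def2-SVP; each other level here is a single point on those geometries.

Open questions: what does changing the basis set do to the barrier? What does going to another functional do? How high is the barrier at each level, and what is the reaction energy at each?

The setting, unless another is named: electronic energy, B3LYP-D3(BJ)/def2-SVP, the gas phase, with a barrier measured from the separated molecules.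

Take the basis set alone. From B3LYP-D3(BJ)/def2-SVP to B3LYP-D3(BJ)/6-31G(d)//B3LYP-D3(BJ)/def2-SVP the barrier, counted from the separated molecules, moves by 0.5 kcal/mol: the two values count as about the same; both barriers are in electronic energy in the gas phase. From B3LYP-D3(BJ)/def2-SVP to B3LYP-D3(BJ)/def2-TZVP//B3LYP-D3(BJ)/def2-SVP the barrier, counted from the separated molecules, rises by 3.3 kcal/mol; both barriers are in electronic energy in the gas phase.

Now the other three levels, one at a time. From B3LYP-D3(BJ)/def2-SVP to M06-2X/def2-TZVP//B3LYP-D3(BJ)/def2-SVP the barrier, counted from the separated molecules, rises by 4.6 kcal/mol; both barriers are in electronic energy in the gas phase. From B3LYP-D3(BJ)/def2-SVP to PBE0-D3(BJ)/def2-TZVP//B3LYP-D3(BJ)/def2-SVP the barrier, counted from the separated molecules, moves by 0.1 kcal/mol: the two values count as about the same; both barriers are in electronic energy in the gas phase. From B3LYP-D3(BJ)/def2-SVP to ωB97M-V/def2-TZVP//B3LYP-D3(BJ)/def2-SVP the barrier, counted from the separated molecules, rises by 4.6 kcal/mol; both barriers are in electronic energy in the gas phase.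

And the barriers themselves, level by level? On the geometries optimised at B3LYP-D3(BJ)/def2-SVP, the saddle point's and those of the minima on both sides, the barrier in electronic energy above the separated molecules in the gas phase comes to 20.5 kcal/mol at B3LYP-D3(BJ)/def2-SVP, 20.0 kcal/mol at B3LYP-D3(BJ)/6-31G(d), 23.8 kcal/mol at B3LYP-D3(BJ)/def2-TZVP, 25.1 kcal/mol at M06-2X/def2-TZVP, 20.4 kcal/mol at PBE0-D3(BJ)/def2-TZVP and 25.1 kcal/mol at ωB97M-V/def2-TZVP.

Now the reaction energies, in the same order of levels. The calculation has a reaction energy that comes to -28.6 kcal/mol in electronic energy between the separate, relaxed molecules of the two sides at B3LYP-D3(BJ)/def2-SVP in the gas phase, and then a reaction energy that comes to -28.7 kcal/mol in electronic energy between the separate, relaxed molecules of the two sides at B3LYP-D3(BJ)/6-31G(d)//B3LYP-D3(BJ)/def2-SVP in the gas phase. Next comes a reaction energy that comes to -22.1 kcal/mol in electronic energy between the separate, relaxed molecules of the two sides at B3LYP-D3(BJ)/def2-TZVP//B3LYP-D3(BJ)/def2-SVP in the gas phase. After that stands a reaction energy that comes to -29.5 kcal/mol in electronic energy between the separate, relaxed molecules of the two sides at M06-2X/def2-TZVP//B3LYP-D3(BJ)/def2-SVP in the gas phase. Then come a reaction energy that comes to -31.7 kcal/mol in electronic energy between the separate, relaxed molecules of the two sides at PBE0-D3(BJ)/def2-TZVP//B3LYP-D3(BJ)/def2-SVP in the gas phase and a reaction energy that comes to -30.0 kcal/mol in electronic energy between the separate, relaxed molecules of the two sides at ωB97M-V/def2-TZVP//B3LYP-D3(BJ)/def2-SVP in the gas phase.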